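Question: for the cycloaddition `F[C:3]([CH:9]=[CH2:1])=[CH2:5].COC(=O)[C:4](Cl)=[CH2:8]>>COC(=O)[C@@:4]1(Cl)[CH2:1][CH:9]=[C:3](F)[CH2:5][CH2:8]1`, how high is the barrier at each of the levels applied to it, and how far does each stand from the value at the level of the geometry?

Answer. Two bonds have to be made: C1-C4 forms and C5-C8 forms. No bond is broken outright. Within `F[C:3]([CH:9]=[CH2:1])=[CH2:5]`, C1-C9 drops to a single bond and C3-C5 drops to a single bond, while C9-C3 rises to a double bond. Within `COC(=O)[C:4](Cl)=[CH2:8]`, C4-C8 drops to a single bond. C4 carries the chlorine and the ester group, C8 is a methylene end, and C3 carries the fluorine. The product `COC(=O)[C@@:4]1(Cl)[CH2:1][CH:9]=[C:3](F)[CH2:5][CH2:8]1` holds a ring of six carbon atoms. At the saddle point the reacting atoms form a ring of six atoms, the approach is exo and the four-carbon partner is s-cis.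

What remains open is a matter of energy. How high is the saddle point above the two molecules? What does each other level give for the optimised structures? As the convention for what comes next, the level is B3LYP-D3(BJ)/def2-SVP in the gas phase and the energies are given in electronic energy, unless something else is named; a barrier is counted from the separated molecules.

The geometry's own level yields a barrier in electronic energy above the separated molecules at B3LYP-D3(BJ)/def2-SVP in the gas phase that comes to 11.4 kcal/mol. The other values are taken one after another. The calculation finds a barrier in electronic energy above the separated molecules at B3LYP-D3(BJ)/6-31G(d)//B3LYP-D3(BJ)/def2-SVP in the gas phase that comes to 11.0 kcal/mol. Next comes a barrier in electronic energy above the separated molecules at M06-2X/6-31G(d)//B3LYP-D3(BJ)/def2-SVP in the gas phase that comes to 14.6 kcal/mol. The fourth entry is a barrier in electronic energy above the separated molecules at ωB97X-D/6-311+G(d,p)//B3LYP-D3(BJ)/def2-SVP in the gas phase that comes to 17.3 kcal/mol. The series closes with a barrier in electronic energy above the separated molecules at ωB97X-D/def2-TZVP//B3LYP-D3(BJ)/def2-SVP in the gas phase that comes to 18.9 kcal/mol.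

What about the energy of the product side? At the level of the geometry the step has a -49.3 kcal/mol reaction energy in electronic energy between the separate, relaxed molecules of the two sides at B3LYP-D3(BJ)/def2-SVP in the gas phase. The list goes on, in the order used above, with a -48.9 kcal/mol reaction energy in electronic energy between the separate, relaxed molecules of the two sides at B3LYP-D3(BJ)/6-31G(d)//B3LYP-D3(BJ)/def2-SVP in the gas phase. Then there is a -54.2 kcal/mol reaction energy in electronic energy between the separate, relaxed molecules of the two sides at M06-2X/6-31G(d)//B3LYP-D3(BJ)/def2-SVP in the gas phase. The remaining two are a -51.2 kcal/mol reaction energy in electronic energy between the separate, relaxed molecules of the two sides at ωB97X-D/6-311+G(d,p)//B3LYP-D3(BJ)/def2-SVP in the gas phase and a -48.4 kcal/mol reaction energy in electronic energy between the separate, relaxed molecules of the two sides at ωB97X-D/def2-TZVP//B3LYP-D3(BJ)/def2-SVP in the gas phase.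

Now the shifts of the barrier, level by level. Set against B3LYP-D3(BJ)/def2-SVP, B3LYP-D3(BJ)/6-31G(d)//B3LYP-D3(BJ)/def2-SVP moves the barrier, counted from the separated molecules, by 0.4 kcal/mol, which counts as about the same, both in electronic energy in the gas phase. Set against B3LYP-D3(BJ)/def2-SVP, M06-2X/6-31G(d)//B3LYP-D3(BJ)/def2-SVP raises the barrier, counted from the separated molecules, by 3.2 kcal/mol, both in electronic energy in the gas phase. Set against B3LYP-D3(BJ)/def2-SVP, ωB97X-D/6-311+G(d,p)//B3LYP-D3(BJ)/def2-SVP raises the barrier, counted from the separated molecules, by 5.9 kcal/mol, both in electronic energy in the gas phase. Set against B3LYP-D3(BJ)/def2-SVP, ωB97X-D/def2-TZVP//B3LYP-D3(BJ)/def2-SVP raises the barrier, counted from the separated molecules, by 7.5 kcal/mol, both in electronic energy in the gas phase.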